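The step as drawn is `F[Si:5](F)(F)[CH2:1]/[CH:7]=[CH:8]/c1ccccn1>>F[Si:5](F)(F)[C@@H:8](c1ccccn1)[CH:7]=[CH2:1]`. On the left, Si5 carries three fluorines and sits on the methylene carbon C1. C1 is joined to C7, and C7 is double-bonded to C8. C8 bears a pyridine ring, attached through the ring carbon next to the nitrogen. On the right, Si5 sits on C8, right beside that same ring, and C7 and C1 now form a vinyl end. C1 keeps its two hydrogens and C8 keeps its one, and C8 ends up with four different groups on it. As drawn, from left to right, this step is a 1,3-silyl shift of an allylsilane. Si5-C8 forms and Si5-C1 breaks. C1-C7 rises to a double bond, and C7-C8 drops to a single bond.

For anyone planning around this silicon shift, the questions are practical ones. How high is the barrier? From where is it counted? What do other methods on the same structures give for it, and what does a surrounding medium do to it? Where does the step end up?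

What follows is electronic energy at ωB97M-V/def2-TZVP on geometries from B3LYP-D3(BJ)/def2-SVP in the gas phase, with each barrier counted from the reactant at its lowest located minimum, wherever nothing else is named. On that footing the calculation arrives at a barrier of 44.3 kcal/mol at ωB97M-V/def2-TZVP//B3LYP-D3(BJ)/def2-SVP in the gas phase, in electronic energy, above the reactant at its lowest located minimum. A second starting point is the minimum at the reactant end of the path, and that count comes to a barrier of 44.2 kcal/mol at ωB97M-V/def2-TZVP//B3LYP-D3(BJ)/def2-SVP in the gas phase, in electronic energy, above the minimum at the reactant end of the path.

Next come other levels on unchanged geometries. On the geometries optimised at B3LYP-D3(BJ)/def2-SVP, the saddle point's and those of the minima on both sides, the barrier in electronic energy above the reactant at its lowest located minimum in the gas phase comes to 43.8 kcal/mol at B3LYP-D3(BJ)/def2-SVP, 43.5 kcal/mol at M06-2X/def2-TZVP, 43.9 kcal/mol at ωB97X-D/def2-SVP and 44.3 kcal/mol at ωB97M-V/def2-TZVP. Each can be set against the level that produced the geometries. Going from B3LYP-D3(BJ)/def2-SVP to M06-2X/def2-TZVP//B3LYP-D3(BJ)/def2-SVP, in electronic energy in the gas phase, moves the barrier, counted from the reactant at its lowest located minimum, by 0.3 kcal/mol: the two values count as about the same. Likewise, going from B3LYP-D3(BJ)/def2-SVP to ωB97X-D/def2-SVP//B3LYP-D3(BJ)/def2-SVP, in electronic energy in the gas phase, moves the barrier, counted from the reactant at its lowest located minimum, by 0.1 kcal/mol: the two values count as about the same.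

What does a surrounding continuum do? The barrier, counted from the reactant at its lowest located minimum, moves by 0.2 kcal/mol on the way from the gas phase into a conductor-like polarizable continuum model of acetonitrile, at B3LYP-D3(BJ)/def2-SVP, in electronic energy: the two values count as about the same. The second model of that medium goes the same way through the count: the barrier, counted from the reactant at its lowest located minimum, moves by 0.0 kcal/mol on the way from the gas phase into the SMD (solvation model based on density) continuum model of acetonitrile, at B3LYP-D3(BJ)/def2-SVP, in electronic energy: the two values count as about the same. Now the other medium. The barrier, counted from the reactant at its lowest located minimum, moves by 0.1 kcal/mol on the way from the gas phase into a conductor-like polarizable continuum model of toluene, at B3LYP-D3(BJ)/def2-SVP, in electronic energy: the two values count as about the same. Its second model completes the set. The barrier, counted from the reactant at its lowest located minimum, moves by 0.3 kcal/mol on the way from the gas phase into the SMD (solvation model based on density) continuum model of toluene, at B3LYP-D3(BJ)/def2-SVP, in electronic energy: the two values count as about the same.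

That leaves the far end of the path. The step shows a reaction energy of 4.6 kcal/mol at B3LYP-D3(BJ)/def2-SVP in the gas phase, in electronic energy, between the minima at the two ends of the path. The calculation also has a reaction energy of 3.9 kcal/mol at ωB97M-V/def2-TZVP//B3LYP-D3(BJ)/def2-SVP in the gas phase, in electronic energy, between the minima at the two ends of the path.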